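`C[C@:5]1(c2ccc(Br)cc2)[CH:8]=[CH:2][O:6]1`

Let us start with O6-C5, the one bond that has to break in `C[C@:5]1(c2ccc(Br)cc2)[CH:8]=[CH:2][O:6]1>>C/[C:5](c1ccc(Br)cc1)=[CH:8]/[CH:2]=[O:6]`. C8-C5 rises to a double bond, O6-C2 rises to a double bond, and C2-C8 drops to a single bond. In the product the ring is open, C5 is doubly bonded to C8, and C2 is doubly bonded to O6.

The step drawn here, read from left to right, is a four-electron ring opening of a 2H-oxete.

Now, who sits where? The drawn ring has four atoms. O6 is joined to C2 on one side and to C5 on the other. C5 carries a methyl group and a bromophenyl group, and C8 and C2 each carry one hydrogen.

We will want to talk about bonds and atoms in numbers. Charges are IAO charges and bond orders are Wiberg bond orders in the IAO basis, at B3LYP-D3(BJ)/def2-SVP.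

So what do we ask? How long is O6-C5 when the system crosses the saddle? How much of that bond is left there, and where do the other three bonds stand? Does charge collect on O6 or on C5 as the two atoms part? Where between the two ends does the saddle lie, how high is it, and where does the step finish?

Take the length. The optimised structures have an O6-C5 distance of 1.49 Å at the reactant end of the path and an O6-C5 distance of 2.08 Å at the transition state. The saddle point carries a single imaginary frequency of 527i cm-1.

Now the bonding at that point. The structure has O6-C5 with a bond order of 0.40 at the transition state, and O6-C5 has covered 60% of the way to its product bond order. Around the rest of the ring we read O6-C2 with a bond order of 1.37, C8-C5 with a bond order of 1.14 and C2-C8 with a bond order of 1.54.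

What about the charge? The oxygen end of the breaking bond shows -0.38 e on O6 at the reactant end of the path and then -0.47 e on O6 at the transition state. The carbon end shows 0.25 e on C5 at the reactant end of the path and then 0.25 e on C5 at the transition state.

Where does this place the saddle on the path? The transition state is central, and along the path the bonds change in one stage.

That leaves the height of the climb. Energies are given in free energy (harmonic, 1 atm) at ωB97M-V/def2-TZVP//B3LYP-D3(BJ)/def2-SVP in the gas phase, unless something else is named, and a barrier is counted from the minimum at the reactant end of the path. The calculation gives a barrier in free energy (harmonic, 1 atm) above the minimum at the reactant end of the path at ωB97M-V/def2-TZVP//B3LYP-D3(BJ)/def2-SVP in the gas phase that comes to 24.3 kcal/mol.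

And where does the step finish? The two ends of the path are separated by a -22.0 kcal/mol reaction energy in free energy (harmonic, 1 atm) between the minima at the two ends of the path at ωB97M-V/def2-TZVP//B3LYP-D3(BJ)/def2-SVP in the gas phase.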